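Student: What becomes of this reactant, and what barrier should I write down for the next step of its kind?

Tutor: Begin with the drawing and the groups on its reacting atoms: `C/[C:1](=[N:5]\C1CC1)[N-:3][N+:8]#[C:7]c1ccccc1F>>C[c:1]1[n:5](C2CC2)[c:7](-c2ccccc2F)[n:8][n:3]1`. As drawn, from left to right, this step is a ring closure of an N-imidoyl nitrile imine to a 4H-1,2,4-triazole.

C1 bears a methyl group and a double bond to N5, and N5 bears a cyclopropyl group. A single bond joins C1 to N3, which carries the formal negative charge. N3 is bonded to N8, which carries the formal positive charge, and N8 is triple-bonded to C7. C7 bears an ortho-fluorophenyl group, with fluorine on the ring carbon next to the one attached to C7. Read along the backbone, the reacting atoms run N5, C1, N3, N8, C7, an open chain with N5 and C7 at its two ends.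

The one bond that forms is C7-N5, and it joins those two ends. With the double bonds of the product written out as localised, C1-N5 drops to a single bond and N3-C1 rises to a double bond. C7-N8, a triple bond in the reactant, drops to a double bond. The product has a new five-membered ring of three nitrogens and two carbons, and it carries no formal charge. N5 now bears three substituents: C1, C7 and the cyclopropyl group.

Counted from the reactant at its lowest located minimum: electronic energies, gas phase, geometries from B3LYP-D3(BJ)/def2-SVP throughout. This step's barrier is 5.5 kcal/mol at B3LYP-D3(BJ)/def2-SVP and 5.4 kcal/mol at B3LYP-D3(BJ)/def2-TZVP: it moves by -0.1 kcal/mol. In its class 65 steps are computed alike, median move -0.2 kcal/mol; eight of ten of those steps lie between -0.5 kcal/mol and +0.2 kcal/mol: this step lies inside that span. At -0.2 kcal/mol the class's median move adds little, so the allowance matters most; for a next step of this class computed alike, add the class's median to its barrier at B3LYP-D3(BJ)/def2-SVP and allow 0.4 kcal/mol either way for the barrier at B3LYP-D3(BJ)/def2-TZVP: for eight of ten or more of the counted steps the allowance was enough. On this step itself the barrier at B3LYP-D3(BJ)/def2-SVP lies 0.1 kcal/mol from the one at B3LYP-D3(BJ)/def2-TZVP; the median added brings it to 5.3 kcal/mol, 0.1 kcal/mol away: within the allowance. None of the 65 steps counted is this step.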